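The question is which bonds are new on the product side, which are gone, and what sits at the reacting atoms in the step `CCC(=O)c1cc[n:4]cc1.C[C:6]1(C(F)(F)F)[O:1][O:3]1>>CCC(=O)c1cc[n+:4]([O-:1])cc1.C[C:6](C(F)(F)F)=[O:3]`. N4 is the ring nitrogen of the pyridine: it carries no substituent, and its two neighbours are ring carbons that each bear a hydrogen. The propanoyl group, an ethyl chain on a carbonyl carbon, sits on the ring carbon para to N4. In the other reactant, O1 and O3 are bonded to each other and each to C6, and C6 bears a methyl group and a trifluoromethyl group. The step drawn here, read from left to right, is an oxidation of a pyridine at nitrogen to its N-oxide by a dioxirane. The pyridine ring has six atoms, five carbons and one nitrogen. The dioxirane ring has three atoms, one carbon and two oxygens. Neither reactant carries a formal charge. The new bond on the product side is N4-O1, and O1 passes from the dioxirane to N4. Gone on the product side are O1-O3 and O1-C6, the two bonds that held O1 in the ring of three. O1 has N4 as its single neighbour in the pyridine product, where the drawing gives O1 a formal negative charge and N4 a formal positive charge. The second product is a ketone with O3 as its carbonyl oxygen: O3-C6 rises to a double bond. C6 has four neighbours in the dioxirane and three in the ketone.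

Each reaction energy is taken between the separate, relaxed molecules of the two sides; electronic energies in the gas phase are used throughout; the two levels differ in how the energy is computed, not in the structures: the geometries are those of B3LYP-D3(BJ)/def2-SVP. The reaction energy of this step is -36.7 kcal/mol at B3LYP-D3(BJ)/def2-SVP, -29.5 kcal/mol at ωB97M-V/def2-TZVP; the shift is +7.2 kcal/mol. For this class (36 counted steps), the same change of level shifts the reaction energy by +6.8 kcal/mol in the median, by +6.2 kcal/mol to +7.7 kcal/mol in eight of ten; among those counted, this step lies inside that span. On a further step of the class, the estimate of the reaction energy at ωB97M-V/def2-TZVP is the value at B3LYP-D3(BJ)/def2-SVP plus 6.8 kcal/mol; 0.9 kcal/mol is the margin, that span's farthest reach from its median; it is the shift's spread that the margin measures: how near either level comes to the true value is another matter. On this step: -36.7 kcal/mol plus 6.8 kcal/mol gives -29.9 kcal/mol; the value computed at ωB97M-V/def2-TZVP is -29.5 kcal/mol; the difference, 0.4 kcal/mol, is inside the margin; without the median shift the two values lie 7.2 kcal/mol apart.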